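In the reaction `c1coc([C:4]2=[CH:1][CH:8]=[CH:2][C@H:5]2[SiH3:7])c1>>c1coc([C@@:4]2([SiH3:7])[CH:5]=[CH:2][CH:8]=[CH:1]2)c1`, a silyl group stands on C5, and a furyl group, joined through the furan carbon next to the ring oxygen, stands on the neighbouring C4. Both carbons belong to a five-membered carbon ring, read around as C4, C1, C8, C2 and C5. C5 is the one saturated ring carbon of the reactant: it carries the silyl group and one hydrogen. C4 carries no hydrogen, and its double bond runs to C1. The second double bond joins C8 and C2, and the single bond C1-C8 links the two into a diene. The furan ring is thus attached directly to one end of that diene.

On the product side, the silyl group stands on C4 beside the furyl group, and C4 is now the saturated ring carbon. C5 keeps its hydrogen and belongs to a double bond with C2, while C8 and C1 form the other double bond. The product is again a cyclopentadiene built from the same atoms, so the step is an isomerisation within one molecule. The two drawings show what has to happen. The silicon atom Si7 passes between two ring atoms that are directly bonded to each other, and the two ring double bonds change places. The furyl group stays on C4, and the hydrogen stays on C5. How high is the barrier to this transfer of silicon?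

No structure was relaxed in a solvent: each number there rests on single points at the gas-phase geometries and is set against the gas phase; energies are electronic, at B3LYP-D3(BJ)/def2-SVP, the barrier counted from the minimum at the reactant end of the path; 0.5 kcal/mol or less counts as about the same. For the passage of Si7 from C5 to C4, the calculation gives a barrier of 17.7 kcal/mol in the gas phase. In the conductor-like model acetonitrile raises the barrier by 0.1 kcal/mol and toluene raises it by 0.1 kcal/mol: both count as about the same as in the gas phase. In SMD acetonitrile raises the barrier by 0.2 kcal/mol and toluene raises it by 0.2 kcal/mol: both count as about the same as in the gas phase. For each solvent the two continuum models, the conductor-like one and SMD, give barriers within 0.5 kcal/mol of each other. Si7 carries three hydrogens in both structures. The charges are IAO charges. The labelled atoms are the ring carbons C1, C2, C4, C5 and C8 and the silicon Si7: Si7-C5 breaks, Si7-C4 forms, C5-C2 rises to a double bond, C1-C8 rises to a double bond, C4-C1 drops to a single bond, and C8-C2 drops to a single bond. At the transition state the labelled atoms bear about as much charge, signs aside, as at the reactant end of the path. In every 100 steps computed alike whose labelled atoms bear about as much charge, signs aside, at the transition state, acetonitrile in the conductor-like model lowers the barrier in 51, raises it in 16 and leaves it about the same in 33: this step belongs to the 33 with about the same barrier; in SMD acetonitrile leaves this step's barrier about the same.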